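Notes to self on the loss of dihydrogen from `C[C@@H:1]([OH:6])[C@H]1CO1`. Start with what sits where. C1 is a carbinol carbon that bears four things: a methyl group, the hydroxyl oxygen O6, the hydrogen H1, and a carbon of the epoxide. The epoxide is a three-membered ring made of two carbons and one oxygen, and it appears unchanged in the product. O6 carries H6. With labels the reactant is `C[C@H:1]([C@H]1CO1)[OH:6]`, and the products are the ketone `CC(=O)[C@H]1CO1` and `[H][H]`.

What has to happen, read off the drawings: C1-H1 breaks, O6-H6 breaks, H1-H6 forms, and C1-O6 rises to a double bond. At the transition state the reacting atoms C1, H1, H6 and O6 form a ring of four atoms.

Now the outlook from the structures alone. The forecaster pictured a four-centre elimination in which a hydride-like hydrogen on carbon would meet a proton-like hydrogen on oxygen. It reasoned that such a geometry should be costly, because the two hydrogens would have to come close while both old bonds were still partly intact. The forecaster thought that the gas phase could take up hardly any charge separation, which should add to the cost. The methyl group and the epoxide were expected to stay spectators, so the forecaster assumed a barrier like that of a simple secondary alcohol. On the sequence, the forecaster argued that the bond from oxygen to hydrogen would trail, so that the change in H1-H6 should register before that in O6-H6. It also expected a central transition state, with both old bonds stretched. The path should, to the forecaster, run in one stage with no plateau on the way.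

Two conventions before any number. For the energies: unless something else is named, an energy here is an electronic energy at B3LYP-D3(BJ)/def2-SVP in the gas phase, and a barrier is counted from the minimum at the reactant end of the path. For the bonds: the bond orders are of Wiberg's kind, in the IAO basis.

Walk the path from the reactant end. The thing to look at on the way up is the four-atom ring, bond by bond: at 24% of the stretch of the path in which the bonds change the electronic energy at B3LYP-D3(BJ)/def2-SVP in the gas phase is 73.3 kcal/mol above the minimum at the reactant end of the path, with H1-H6 at 1.25 Å (bond order 0.06), C1-H1 at 1.38 Å (0.69), O6-H6 at 1.16 Å (0.55).

How high is the top? The climb comes out as a barrier of 90.3 kcal/mol in electronic energy above the minimum at the reactant end of the path at B3LYP-D3(BJ)/def2-SVP in the gas phase. A single-point energy on the same geometry yields a barrier of 92.3 kcal/mol in electronic energy above the minimum at the reactant end of the path at ωB97M-V/def2-TZVP//B3LYP-D3(BJ)/def2-SVP in the gas phase. As to the height, the blind forecast of 82.0 kcal/mol for the barrier in electronic energy above the minimum at the reactant end of the path at B3LYP-D3(BJ)/def2-SVP in the gas phase lies 8.3 kcal/mol under the calculated value.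

Where on the path does the top sit? The transition state lies at 45% of the stretch of the path in which the bonds change. The blind forecast that the transition state would be central holds: judged by how far the bond changes have come, the transition state is central.

Next, past the top, check how the two hydrogens stand relative to each other and to their old partners C1 and O6: at 72% of the stretch of the path in which the bonds change the electronic energy at B3LYP-D3(BJ)/def2-SVP in the gas phase is 72.8 kcal/mol above the minimum at the reactant end of the path, with H1-H6 at 0.79 Å (bond order 0.67), C1-H1 at 1.69 Å (0.09), O6-H6 at 1.66 Å (0.01).

Now the sequence of the bond changes. The halfway marks for the two bonds in question: H1-H6 is half changed at 59% of the stretch of the path in which the bonds change, and O6-H6 is half changed at 31% of that stretch. The blind forecast that H1-H6 would change before O6-H6 along the path has the numbers leaning against it: they put O6-H6 ahead, though not by enough on every measure for a firm call.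

Last question for these notes, the overall form of the path: the forecast that the path would run in one stage holds: along the path the bonds change in one stage.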